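On the boron of ammonia borane, `[BH3-:7][NH3+:4]`, B7, sit three hydrogens, and on its nitrogen, N4, sit three others. Boron and nitrogen are joined to each other, and the molecule has no further atoms. As drawn, N4 carries the formal plus charge and B7 the formal minus charge. Two of the six hydrogens take part: H7 on B7 and H4 on N4. The remaining four stay in place, two on boron and two on nitrogen.

The partner is an aldehyde with six carbons, `CC(C)CC[CH:1]=[O:2]`. Its carbonyl carbon, C1, carries one hydrogen, a double bond to the oxygen O2, and a methylene group. Along the chain comes a second methylene group, and then a carbon bearing two methyl groups. That branch point is the third carbon along from C1. O2 has no other neighbour.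

In a single step as drawn, both hydrogens cross to the aldehyde. B7-H7 breaks and H7-C1 forms, so the boron's hydrogen lands on the carbon. H4-N4 breaks and H4-O2 forms, so the nitrogen's hydrogen lands on the oxygen. C1-O2 drops to a single bond.

Two products come out. The first is the alcohol `CC(C)CC[CH2:1][OH:2]`, in which C1 is a methylene carbon holding the former H7 and its original hydrogen, and O2 with H4 is a hydroxyl group at the end of the chain. The two methylene groups, the branch point and its two methyl groups are carried over unchanged. The second product is aminoborane, `[BH2:7][NH2:4]`, in which B7 and N4 are still joined, each with two hydrogens, and neither carries a formal charge as drawn.

This reaction's class has a card, which rests on 43 reactions of our own computing; each is, as drawn, a transfer of two hydrogens from an amine borane to a carbonyl group, and has a path that joins its two ends; all of them pair ammonia borane or an amine borane with an aliphatic aldehyde. Energies are electronic energies at ωB97M-V/def2-TZVP//B3LYP-D3(BJ)/def2-SVP in the gas phase; a barrier counts from the separated molecules. Eight of ten barriers of the card lie between 0.8 kcal/mol and 5.4 kcal/mol; the median is 2.9 kcal/mol. How far such an estimate carries, the members show: left out in turn and given the median of the others, they are missed by 1.8 kcal/mol on the mean; for 65% of them the estimate lies within two kcal/mol. For this reaction the estimate, the median of the other members, is 2.9 kcal/mol. The calculation gives a barrier of 4.8 kcal/mol. Among the card's barriers this one lies inside the span that holds eight of ten. At 1.9 kcal/mol too low, the estimate's miss is about as large as the card's mean error of 1.8 kcal/mol. At the saddle point, for H4-O2 the card's middle eight tenths run from 1.33 Å to 1.41 Å, the card's estimate is 1.38 Å, the calculated length 1.33 Å; for H7-C1 the card's middle eight tenths run from 1.36 Å to 1.42 Å, the card's estimate is 1.39 Å, the calculated length 1.42 Å; for H4-N4 the card's middle eight tenths run from 1.13 Å to 1.16 Å, the card's estimate is 1.14 Å, the calculated length 1.17 Å; for B7-H7 the card's middle eight tenths run from 1.35 Å to 1.38 Å, the card's estimate is 1.37 Å, the calculated length 1.36 Å. The saddle point is early, judged by how far the bond changes have come.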